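`CC(C)/[CH:5]=[S+:4]/[O-:6].Fc1ccc([C:3]#[CH:7])cc1>>CC(C)[C@H:5]1[S:4][O:6][C:3](c2ccc(F)cc2)=[CH:7]1`

`CC(C)/[CH:5]=[S+:4]/[O-:6].CC(C)(C)[C:3]#[CH:7]>>CC(C)[C@H:5]1[S:4][O:6][C:3](C(C)(C)C)=[CH:7]1`

Taken from left to right as drawn, the one reaction is a 1,3-dipolar cycloaddition of a sulfine (a thiocarbonyl oxide) to an alkyne and so is the other.

One group is swapped between the two drawings, and it stands on C3: the 4-fluorophenyl member has a 4-fluorophenyl ring there, the tert-butyl member a tert-butyl group. On the left of each arrow I have two separate molecules. One is the sulfine, the same in both members: C5 carries an isopropyl group and one hydrogen and is double-bonded to S4, and S4 holds O6, with a positive formal charge on S4 and a negative formal charge on O6. The other is a terminal alkyne, with a triple bond between C3 and C7 and a hydrogen on C7. On the right of each arrow there is one neutral molecule, a five-membered ring that runs C5, S4, O6, C3, C7 and back to C5. Two bonds form, C5-C7 and O6-C3. C5-S4 drops to a single bond, and C3-C7, a triple bond on the left, stands as a double bond on the right. No pair of atoms bonded on the left comes apart on the right. The swapped group is bonded directly to C3 on both sides of the arrow, and C3 is an atom whose bonds change: an alkyne carbon on the left, on the right the ring carbon that holds O6 and the double bond to C7. In the tert-butyl member the atom attached to C3 is a quaternary carbon with three methyl groups. In the 4-fluorophenyl member it is a carbon of the benzene ring, and the fluorine stands on the ring carbon opposite that one.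

Neither the kind of energy nor the medium changes: each number is an electronic reaction energy in the gas phase; a difference of 1.0 kcal/mol or less is too close to call; above that, the lower reaction energy is the more negative or less positive one; one definition serves both members: right-hand side less left-hand side, taken between the separate, relaxed molecules of the two sides; the four numbers rest on the structures optimised at B3LYP-D3(BJ)/def2-SVP.

Taken at B3LYP-D3(BJ)/def2-SVP, the reaction energy is -67.1 kcal/mol in the 4-fluorophenyl member's case and -68.4 kcal/mol in the tert-butyl member's: a difference of 1.3 kcal/mol, and the tert-butyl member lies lower.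

For the reaction energy at B3LYP-D3(BJ)/def2-TZVP the calculation returns -47.3 kcal/mol for the 4-fluorophenyl member and -47.9 kcal/mol for the tert-butyl member; neither is named as the lower, since 0.6 kcal/mol is too close to call.

The tert-butyl member's reaction energy less the 4-fluorophenyl member's equals the energy of an exchange on paper, in which the tert-butyl member's reaction runs forwards and the 4-fluorophenyl member's backwards.

The shifts from B3LYP-D3(BJ)/def2-SVP to B3LYP-D3(BJ)/def2-TZVP are +19.8 kcal/mol (the 4-fluorophenyl member) and +20.5 kcal/mol (the tert-butyl member); the difference between the two changes by 0.7 kcal/mol, from -1.3 kcal/mol to -0.6 kcal/mol.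

The count for this class covers 566 pairs built from 461 reactions: a reaction energy shifts by 18.9 kcal/mol in the median, a difference by 0.6 kcal/mol (sizes only); eight in ten differences change by 1.3 kcal/mol at most; 435 pairs can be ranked at B3LYP-D3(BJ)/def2-SVP, and at B3LYP-D3(BJ)/def2-TZVP the ranking is unchanged in 389, reversed in none and lost, as too close, in 46; that count includes this pair.

If the pair is a new one of this class, take the difference as it stands at B3LYP-D3(BJ)/def2-SVP and use that value at B3LYP-D3(BJ)/def2-TZVP: eight pairs out of ten stay within 1.3 kcal/mol; the ranking is kept in 389 of 435 ranked pairs; single reaction energies are shifted at least twice as much, 18.9 kcal/mol against 0.6 kcal/mol in the median; what is measured is the change of level, not the error of either level.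

The rule, applied to this pair, misses by 0.7 kcal/mol, within the 1.3 kcal/mol allowed; the ranking that can be given at B3LYP-D3(BJ)/def2-SVP, with the tert-butyl member lower, is too close to call at B3LYP-D3(BJ)/def2-TZVP.

How often such an estimate holds was counted on some computed cases of the class; for further cases it may hold less often.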